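Notes to self, straight off the drawing: `c1([c:4](ccnc1)[Cl:5])C(NCN1CCC(CC1)c1[n+]([O-])cccc1)=O.C[S-:7]>>C(=O)(NCN1CCC(CC1)c1[n+]([O-])cccc1)c1[c:4](ccnc1)[S:7]C.[Cl-:5]`

The reacting carbon is C4, a ring carbon of the substrate, and it carries Cl5. One ring neighbour of C4 carries the amide group, attached through its carbonyl carbon; the other neighbour is a ring carbon with a hydrogen on it. The ring nitrogen stands para to C4. The amide nitrogen goes through a methylene group to a piperidine nitrogen, and the piperidine ring carries, opposite its nitrogen, a second aromatic ring whose positively charged nitrogen bears a negatively charged oxygen. No bond changes in that part of the substrate. The other partner is the methanethiolate, with the formal negative charge on S7.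

Comparing the two drawn sides: C4-S7 forms and C4-Cl5 breaks, and Cl5 appears as chloride among the products. In kind, the step is an attack of an anion at a halogen-bearing aromatic carbon.

Open questions. At the transition state, how long are the two bonds? How far has each one changed? Which partner gives electrons? How large is the barrier, and where does the step end?

On the lengths, the saddle point shows C4-S7 at 2.31 Å and C4-Cl5 at 1.81 Å in the transition structure. For reference, the two outer pictures have C4-Cl5 measuring 1.73 Å at the reactant end and C4-S7 measuring 1.77 Å at the end of the path.

Bond orders put the same question another way, and charges and Wiberg bond orders were taken from GFN2-xTB. The saddle point has C4-S7 with a bond order of 0.43 in the transition structure, alongside C4-Cl5 with a bond order of 0.88.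

Now the electrons. In the calculation, the methanethiolate has given up charge at the saddle point, and the substrate has taken up charge at the saddle point.

Next, the energy: the scale is gas-phase free energy (298 K, 1 atm, Grimme's treatment of low modes), from the complex of the two partners, where nothing else is named. Both energies and geometries rest on a neural network potential, OrbMol v2. The calculation gives the step a barrier of 10.6 kcal/mol. As for the product side, the optimised structures have a reaction energy of -30.5 kcal/mol, from the first minimum to the last, the products staying together as one complex. One starting conformer lies behind the barrier. The potential stands in for ωB97M-V with def2-TZVPD. A shift fitted to DFT on similar steps lowered the energy of the saddle point by three tenths of a kcal/mol.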